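In the reaction `CC(=O)OC[C@H:1](C(C)C)[C:4](=O)[CH:6]=[N+:5]=[N-:9]>>CC(=O)OC[C@H:1](C(C)C)[CH:6]=[C:4]=O.[N:5]#[N:9]`, C1-C6 forms, C1-C4 breaks and C6-N5 breaks. As drawn, from left to right, this step is a Wolff rearrangement.

The left side holds one molecule, a diazo ketone. Its carbonyl carbon C4 is bound to C1, to C6 and to the carbonyl oxygen. C6 carries one hydrogen and the diazo group, in which N5 bears the formal positive charge and N9 the formal negative charge. C1 is a stereocentre with one hydrogen, an isopropyl group and a methylene group whose oxygen belongs to an acetate ester. The right side holds two molecules, a ketene and dinitrogen. In the ketene, C4 is doubly bound to C6 and to the oxygen and has no third neighbour, while C6 bears one hydrogen and C1. C1 passes from C4 to C6. N5 and N9 leave as a neutral molecule with a triple bond between them. C4-C6, drawn single on the left, rises to a double bond.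

A reaction energy is the difference between the separate, relaxed molecules of the two sides; electronic energies in the gas phase are used throughout; the two levels differ in how the energy is computed, not in the structures: the geometries are those of B3LYP-D3(BJ)/def2-SVP. At B3LYP-D3(BJ)/def2-SVP this step's reaction energy is -22.6 kcal/mol; at B3LYP-D3(BJ)/def2-TZVP it is -27.6 kcal/mol; that is a shift of -5.0 kcal/mol. For this class (110 counted steps), the median shift is -5.9 kcal/mol and eight of ten fall between -6.4 kcal/mol and -5.3 kcal/mol; this step, one of those counted, lies over that span. Given a further step of the class, take 5.9 kcal/mol off its reaction energy at B3LYP-D3(BJ)/def2-SVP to estimate the one at B3LYP-D3(BJ)/def2-TZVP, give or take 0.6 kcal/mol (how far that span reaches from its median); it is the shift's spread that the margin measures: how near either level comes to the true value is another matter. On this step: -22.6 kcal/mol less 5.9 kcal/mol gives -28.5 kcal/mol, against -27.6 kcal/mol at B3LYP-D3(BJ)/def2-TZVP, 0.9 kcal/mol away, outside the margin.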